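Question: for the ring closure `C=C(C)/[CH:4]=[CH:6]/[CH:9]=[CH:2]\[CH:1]=[CH2:7]>>C=C(C)[C@H:4]1[CH2:7][CH:1]=[CH:2][CH:9]=[CH:6]1`, how high is the barrier at each of the levels applied to it, and how does each number stand against that of the level at which the geometries were found?

One bond has to be made, and it is C7-C4, which forms between the terminal methylene carbon C7 and C4, the carbon that bears the isopropenyl group. No bond breaks outright. The remaining changes are shifts of double bonds along the chain that links the two ends. C7-C1 drops to a single bond, C2-C9 drops to a single bond, and C6-C4 drops to a single bond. In between, C1-C2 rises to a double bond, and C9-C6 rises to a double bond. The open-chain reactant `C=C/C=C\C=C\C(=C)C` thus becomes the product `C=C(C)[C@@H]1C=CC=CC1`, a six-membered ring with two double bonds, and the isopropenyl group takes no part in the change.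

The saddle point and the minima on both sides were optimised at B3LYP-D3(BJ)/def2-SVP, and every other level is a single point on those structures. What remains open is this: what does the climb cost at the geometry's own level, what do the other three levels make of it, and which way does each of them differ? A convention comes before any energy: the level is B3LYP-D3(BJ)/def2-SVP in the gas phase and the energies are given in electronic energy, unless something else is named; a barrier is counted from the reactant at its lowest located minimum.

At the geometry's own level the closure has a 30.6 kcal/mol barrier in electronic energy above the reactant at its lowest located minimum at B3LYP-D3(BJ)/def2-SVP in the gas phase. With the same basis set and another functional, the computed value is a 29.3 kcal/mol barrier in electronic energy above the reactant at its lowest located minimum at PBE0-D3(BJ)/def2-SVP//B3LYP-D3(BJ)/def2-SVP in the gas phase. Next, with the triple-zeta basis set, comes a 32.6 kcal/mol barrier in electronic energy above the reactant at its lowest located minimum at M06-2X/def2-TZVP//B3LYP-D3(BJ)/def2-SVP in the gas phase. The fourth level yields a 31.8 kcal/mol barrier in electronic energy above the reactant at its lowest located minimum at ωB97M-V/def2-TZVP//B3LYP-D3(BJ)/def2-SVP in the gas phase.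

The reaction energies are a separate matter. For the geometry's own level the calculation finds a -8.4 kcal/mol reaction energy in electronic energy between the separate, relaxed molecules of the two sides at B3LYP-D3(BJ)/def2-SVP in the gas phase. The second level assigns the step a -14.0 kcal/mol reaction energy in electronic energy between the separate, relaxed molecules of the two sides at PBE0-D3(BJ)/def2-SVP//B3LYP-D3(BJ)/def2-SVP in the gas phase. The third has a -10.9 kcal/mol reaction energy in electronic energy between the separate, relaxed molecules of the two sides at M06-2X/def2-TZVP//B3LYP-D3(BJ)/def2-SVP in the gas phase, and the fourth has a -13.6 kcal/mol reaction energy in electronic energy between the separate, relaxed molecules of the two sides at ωB97M-V/def2-TZVP//B3LYP-D3(BJ)/def2-SVP in the gas phase.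

Now the shifts of the barrier, in the same order of levels. Going from B3LYP-D3(BJ)/def2-SVP to PBE0-D3(BJ)/def2-SVP//B3LYP-D3(BJ)/def2-SVP, in electronic energy in the gas phase, lowers the barrier, counted from the reactant at its lowest located minimum, by 1.3 kcal/mol. Going from B3LYP-D3(BJ)/def2-SVP to M06-2X/def2-TZVP//B3LYP-D3(BJ)/def2-SVP, in electronic energy in the gas phase, raises the barrier, counted from the reactant at its lowest located minimum, by 2.0 kcal/mol. Going from B3LYP-D3(BJ)/def2-SVP to ωB97M-V/def2-TZVP//B3LYP-D3(BJ)/def2-SVP, in electronic energy in the gas phase, raises the barrier, counted from the reactant at its lowest located minimum, by 1.2 kcal/mol.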